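Bonds to track in `CC(C)/[CH:4]=[S+:2]/[O-:1].C[C:3]#[C:7]c1ccccn1>>CC(C)[C@@H:4]1[S:2][O:1][C:7](c2ccccn2)=[C:3]1C`: C4-C3 and O1-C7 are the two new ones, and no bond breaks. C4-S2 drops to a single bond. C3-C7 is a triple bond on the left and a double bond on the right. S2-O1 is drawn as a single bond on both sides, with a formal plus on S2 and a formal minus on O1 on the left and neither charge on the right.

Take the reactants one at a time. In `CC(C)/[CH:4]=[S+:2]/[O-:1]` the atoms C4, S2 and O1 make a chain of three: C4 carries an isopropyl group and one hydrogen, and O1 is the terminal atom. C4 and O1 are the two ends of that chain, and these are the atoms that take on new bonds. S2 stands in the middle and takes on no new bond. In `C[C:3]#[C:7]c1ccccn1` the alkyne carbons are C3 and C7: C3 carries a methyl group, and C7 carries a pyridine ring, joined through the ring carbon next to the nitrogen. So the carbon end of the chain pairs with the methyl-bearing alkyne carbon, and the oxygen end pairs with the pyridine-bearing one. The isopropyl group, the methyl group and the pyridine ring are spectators as drawn.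

Joining both pairs closes a five-membered ring in `C[C:3]1=[C:7](c2ccccn2)[O:1][S:2][C@H:4]1C(C)C`, running C4, S2, O1, C7, C3 and back to C4. That ring holds one double bond, C3-C7, with the methyl group on C3 and the pyridine ring on C7. C4 is now a stereocentre with a hydrogen and the isopropyl group on it, and the formal charges on S2 and O1 are gone. The reacting atoms form a ring of five atoms at the saddle point. How high does that saddle point stand?

Energies are electronic, at B3LYP-D3(BJ)/def2-SVP; the barrier is counted from the complex of the two partners; each number in a solvent rests on single points at the gas-phase geometries and is set against the gas phase; 0.5 kcal/mol or less counts as about the same. The calculation gives this step a barrier of 19.9 kcal/mol in the gas phase. For acetonitrile, the conductor-like model raises the barrier by 2.4 kcal/mol; SMD raises it by 1.9 kcal/mol. For toluene, the conductor-like model raises the barrier by 1.3 kcal/mol; SMD raises it by 1.0 kcal/mol. Of the two solvents in the conductor-like model, acetonitrile gives the higher barrier, by 1.1 kcal/mol. The charges are IAO charges. The labelled atoms are C4, S2 and O1 of the chain and the alkyne carbons C3 and C7; C4-C3 and O1-C7 form, C4-S2 drops to a single bond, C3-C7 goes from triple to double as drawn, and S2-O1 is drawn single on both sides. At the transition state the labelled atoms bear 0.39 e less charge, signs aside, than at the reactant end of the path. Of every 100 steps computed alike whose labelled atoms bear over 0.10 e less charge, signs aside, at the transition state, acetonitrile in the conductor-like model lowers the barrier in 31, leaves it about the same in 36 and raises it in 33: this step is one of the 33 with the higher barrier; in SMD acetonitrile raises this step's barrier. Oxidised sulfur needs a larger basis than def2-SVP. This step's gas-phase barrier is better taken from ωB97M-V/def2-TZVP, which on the same geometries gives 27.3 kcal/mol.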